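The job is to name the bonds that have to be made and broken, atom by atom, in `N#CC[N:9]=[N+:5]=[N-:4].COC(=O)[CH:6]=[C:2](C)C>>COC(=O)[C@@H:6]1[N:4]=[N:5][N:9](CC#N)[C:2]1(C)C`. As drawn, from left to right, this step is a 1,3-dipolar cycloaddition of an azide to an alkene. Two bonds form, N9-C2 and N4-C6, and no bond breaks outright. N9-N5 drops to a single bond, and C2-C6 drops to a single bond. N5-N4 is drawn double on both sides of the arrow, and it is the one double bond of the new ring.

The azide `N#CC[N:9]=[N+:5]=[N-:4]` is a chain of three nitrogens, N9, N5 and N4. N9 carries the carbon substituent, a methylene group with a cyano group on it. N5, the middle nitrogen, has a formal plus charge. N4 stands at the free end of the chain with a formal minus charge.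

The alkene `COC(=O)[CH:6]=[C:2](C)C` has C6 and C2 as its double-bonded carbons. C6 bears one hydrogen and the methyl ester group. C2 bears two methyl groups and no hydrogen. The new bonds therefore link the substituted nitrogen of the azide to the carbon with the two methyl groups, and the free end of the azide to the carbon with the ester.

The product `COC(=O)[C@@H:6]1[N:4]=[N:5][N:9](CC#N)[C:2]1(C)C` is a triazoline, with a five-membered ring of N9, N5, N4, C6 and C2 and no formal charges. In it C6 is a stereocentre bearing N4, its hydrogen and the ester group, and C2 is bound to N9, C6 and the two methyl groups. N9 is bound to N5, C2 and the methylene group that still carries the cyano group.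

Barriers from the separated molecules, in electronic energy, in the gas phase, on geometries optimised at B3LYP-D3(BJ)/def2-SVP. From B3LYP-D3(BJ)/def2-SVP to B3LYP-D3(BJ)/def2-TZVP this step's barrier goes from 12.3 kcal/mol to 16.8 kcal/mol: by +4.5 kcal/mol. Eight of ten of the 443 steps of its class computed alike show a move between +3.4 kcal/mol and +5.3 kcal/mol, with a median of +4.2 kcal/mol: this step lies inside that span. For a next step of this class computed alike: add the class's median to the barrier at B3LYP-D3(BJ)/def2-SVP and allow for 1.1 kcal/mol: so near the sum came to the barrier at B3LYP-D3(BJ)/def2-TZVP in eight of ten or more of these steps. Held against this step: the sum, 16.5 kcal/mol, lies 0.3 kcal/mol from the barrier at B3LYP-D3(BJ)/def2-TZVP, 16.8 kcal/mol: inside the allowance.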